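`O=C[CH:4]1[CH2:8][CH2:9][CH2:3]1`

Cyclobutanecarbaldehyde carries a formyl group on C4, and the other three ring atoms, C8, C9 and C3, are methylene groups: `O=C[CH:4]1[CH2:8][CH2:9][CH2:3]1>>[CH2:9]=[CH2:8].O=C[CH:4]=[CH2:3]`. Two carbon-carbon bonds break and two carbon-carbon single bonds become double bonds: this pattern the step shares with the other members of its class, steps that start from one molecule, all from two public data sets, all recomputed alike. The class takes in which changing bonds share an atom and leaves out all else in a structure; in size the members go up to 10 non-hydrogen atoms.

The reactant has a four-membered carbocycle with C4 as its one substituted atom. Besides its two ring bonds, C4 holds one hydrogen and the formyl carbon, which bears its own hydrogen and a doubly bonded oxygen. C8 and C3 are the two ring neighbours of C4, and C9 is bonded to both of them and has no bond to C4. Each of C8, C9 and C3 holds two hydrogens. Of the four ring bonds, C4-C8 breaks and C9-C3 breaks, and these two bonds share no atom. The other pair, C4-C3 and C8-C9, each rises to a double bond. At the saddle point the reacting atoms C4, C8, C9 and C3 form a ring of four atoms. The products are two molecules, each with a new double bond: in ethene `[CH2:9]=[CH2:8]`, C8 and C9 are methylene ends bonded to each other; in acrolein `[CH2:3]=[CH:4]C=O`, C3 is a methylene end and C4 bears one hydrogen and the formyl group.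

Counted from the minimum at the reactant end of the path: electronic energies, gas phase, geometries from B3LYP-D3(BJ)/def2-SVP throughout. Between B3LYP-D3(BJ)/def2-SVP and ωB97M-V/def2-TZVP this step's barrier moves by +1.3 kcal/mol: from 75.6 kcal/mol to 76.9 kcal/mol. Eight of ten of the 67 steps of its class computed alike show a move between +2.3 kcal/mol and +6.7 kcal/mol, with a median of +4.6 kcal/mol: this step lies under the lower end of that span. The rule to carry over to a next step of this class computed alike: barrier at B3LYP-D3(BJ)/def2-SVP plus the class's median gives the barrier at ωB97M-V/def2-TZVP, within 2.3 kcal/mol for eight of ten or more of the steps counted. Taken as it is, this step's barrier at B3LYP-D3(BJ)/def2-SVP misses the one at ωB97M-V/def2-TZVP by 1.3 kcal/mol; adding the median gives 80.2 kcal/mol and leaves 3.3 kcal/mol: outside the allowance; here the barrier at B3LYP-D3(BJ)/def2-SVP taken as it is lies nearer than the sum. This step belongs to the 67 steps counted.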